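`Cc1ccc2c(c1NC(=O)c1ccccc1)OCC[C:2]2=[O:3].[IrH+:7]<-1<-2<-3<-4<-5([O:4]CC[NH:5]5C)<-[cH]5[cH]1[cH]4[cH]3[cH-]25`

The organic partner is an aromatic ketone: C2 carries O3 as its carbonyl and sits in a six-membered ring that also holds an ether oxygen, and that ring is fused to a benzene ring bearing a methyl group and a benzoyl amide nitrogen. The ketone has no drawn bond to the iridium, and the carbonyl is the only part of it that takes part here. Here is the whole step: `Cc1ccc2c(c1NC(=O)c1ccccc1)OCC[C:2]2=[O:3].[IrH+:7]<-1<-2<-3<-4<-5([O:4]CC[NH:5]5C)<-[cH]5[cH]1[cH]4[cH]3[cH-]25>>Cc1ccc2c(c1NC(=O)c1ccccc1)OCC[C@@H:2]2[OH:3].[Ir+:7]<-1<-2<-3<-45(<-[cH]6[cH]1[cH-]4[cH]3[cH]62)[O:4]CC[N:5]5C`. The step is the reduction of a carbonyl group by an iridium hydride and the amine bound beside it. At the start Ir7 holds cyclopentadienyl and an amino alkoxide. The structures and energies rest on the neural network potential OrbMol v2. The charges drawn on the metal and on its ring cancel, and the complex is neutral. On the iridium partner, H7 sits on Ir7 and H5 on N5, and N5 also carries a methyl group and a two-carbon chain running to O4, completing a five-membered ring with Ir7. In the drawing C2-H7 and O3-H5 form while Ir7-H7 and N5-H5 break. The product drawn is a secondary alcohol with its configuration marked at C2, and the iridium partner keeps its carbon ring and its chelate. At the start and at the end the two drawn molecules make up a single complex. The drawing leaves some things open. Is the hydride still attached to the metal when the proton sets off? What happens to the Ir7-N5 and Ir7-O4 bonds along the way? And what does the step cost?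

Ir7-H7 goes from 1.59 Å at the start to 1.91 Å at the saddle point, and at the start N5-H5 is 1.02 Å, at the saddle point 1.21 Å. O3-C2 passes from 1.22 Å at the start to 1.33 Å at the saddle point and to 1.41 Å at the end. The hydride still bridges metal and carbon at the transition state, nearer to carbon, while the proton is on the move. At the saddle point the angle Ir7-H7-C2 comes to 147°, and the angle N5-H5-O3 is 169° in the transition state. The saddle-point length of O3-H5 is left out, as the method fixes it less well. C2-H7 runs from 1.21 Å in the transition state to 1.10 Å at the end, and O3-H5 is 0.97 Å at the end. At the saddle point Ir7-N5 stands at 2.09 Å; it is 2.15 Å at the start and 1.95 Å at the end. Ir7-O4 comes to 2.00 Å at the saddle point, against 2.05 Å at the start and 1.97 Å at the end.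

Now for the energies. OrbMol v2 imitates ωB97M-V/def2-TZVPD; a small network trained at this level on similar steps corrected its electronic energies. Electronic energies hold no zero-point energy, and a hydrogen moves in this step. The measure is gas-phase electronic energy, from the starting minimum. The step has to cross a barrier that comes to 21.8 kcal/mol. The start is one located arrangement of the partners, in one conformer, which need not be the lowest. The second minimum sits 9.1 kcal/mol above the first. This is one step of the cycle, from a complex treated as already formed.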